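What becomes of the barrier of this step when the level of theory changes and the geometries stay as they are?

Let us start with the drawing, before any energy: `[N-:8]=[N+:6]=[O:5].C[C:1](C)=[CH:9]OC(F)(F)F>>C[C:1]1(C)[N:8]=[N:6][O:5][C@H:9]1OC(F)(F)F`. On the left stands a chain of three atoms, N8, N6 and O5, with N6 in the middle carrying the positive formal charge and N8 at the end carrying the negative one. On the other partner, C1 bears two methyl groups, and C9 bears one hydrogen and the oxygen of the trifluoromethoxy group. The ends of the chain meet the two carbons of the double bond, so two bonds form, O5-C9 and N8-C1, and the product has a ring of five atoms. O5-N6 and C9-C1 each drop to a single bond. As drawn, from left to right, this step is a 1,3-dipolar cycloaddition of nitrous oxide to an alkene.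

The saddle point and the minima on both sides were optimised at B3LYP-D3(BJ)/def2-SVP, in the gas phase, and every other level is a single point on those geometries. Here the level is B3LYP-D3(BJ)/def2-SVP in the gas phase, energies are told in electronic energy and a barrier is measured from the separated molecules, save where something else is named.

How far does the barrier of this one saddle point differ from level to level, and what does the dispersion term do to it? Stay with the geometry's own functional to begin with. With B3LYP-D3(BJ)/def2-SVP as the reference, B3LYP/6-31G(d)//B3LYP-D3(BJ)/def2-SVP gives a barrier, counted from the separated molecules, that is 3.6 kcal/mol higher, in electronic energy in the gas phase (this shift includes the effect of dropping the dispersion correction). Next, the dispersion term on its own: at B3LYP-D3(BJ)/def2-SVP, in electronic energy, the D3(BJ) dispersion term lowers the barrier, counted from the separated molecules, by 5.7 kcal/mol. Now keep that term and change the basis set. With B3LYP-D3(BJ)/def2-SVP as the reference, B3LYP-D3(BJ)/6-31G(d)//B3LYP-D3(BJ)/def2-SVP gives a barrier, counted from the separated molecules, that is 2.1 kcal/mol lower, in electronic energy in the gas phase. Two other functionals remain. With B3LYP-D3(BJ)/def2-SVP as the reference, ωB97M-V/def2-TZVP//B3LYP-D3(BJ)/def2-SVP gives a barrier, counted from the separated molecules, that is 5.4 kcal/mol higher, in electronic energy in the gas phase. For the last of them, with B3LYP-D3(BJ)/def2-SVP as the reference, ωB97X-D/def2-TZVP//B3LYP-D3(BJ)/def2-SVP gives a barrier, counted from the separated molecules, that is 8.7 kcal/mol higher, in electronic energy in the gas phase.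

And the barriers themselves, in that same order of levels? In the calculation, the barrier in electronic energy above the separated molecules in the gas phase, always with the saddle point and the minima on both sides as optimised at B3LYP-D3(BJ)/def2-SVP, comes to 25.5 kcal/mol at B3LYP-D3(BJ)/def2-SVP, 29.1 kcal/mol at B3LYP/6-31G(d), 31.2 kcal/mol at B3LYP/def2-SVP, 23.4 kcal/mol at B3LYP-D3(BJ)/6-31G(d), 30.9 kcal/mol at ωB97M-V/def2-TZVP and 34.2 kcal/mol at ωB97X-D/def2-TZVP.

What about the two ends of the step, the separate molecules on the left and the ring on the right? The calculation puts the step at a reaction energy of -10.9 kcal/mol at B3LYP-D3(BJ)/def2-SVP in the gas phase, in electronic energy, between the separate, relaxed molecules of the two sides. Next stands a reaction energy of -10.1 kcal/mol at B3LYP/6-31G(d)//B3LYP-D3(BJ)/def2-SVP in the gas phase, in electronic energy, between the separate, relaxed molecules of the two sides. Then comes a reaction energy of -5.7 kcal/mol at B3LYP/def2-SVP//B3LYP-D3(BJ)/def2-SVP in the gas phase, in electronic energy, between the separate, relaxed molecules of the two sides. With the dispersion term and the other basis set there is a reaction energy of -15.4 kcal/mol at B3LYP-D3(BJ)/6-31G(d)//B3LYP-D3(BJ)/def2-SVP in the gas phase, in electronic energy, between the separate, relaxed molecules of the two sides. The remaining two functionals give a reaction energy of -16.8 kcal/mol at ωB97M-V/def2-TZVP//B3LYP-D3(BJ)/def2-SVP in the gas phase, in electronic energy, between the separate, relaxed molecules of the two sides and a reaction energy of -10.9 kcal/mol at ωB97X-D/def2-TZVP//B3LYP-D3(BJ)/def2-SVP in the gas phase, in electronic energy, between the separate, relaxed molecules of the two sides.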